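`[CH:8]#[N+:7][NH-:5].CCOC(=O)[C:9]1=[CH:6]CCCC1>>CCOC(=O)[C@@:9]12CCCC[C@@H:6]1[CH:8]=[N:7][NH:5]2`

`[CH:8]#[N+:7][NH-:5].CC(=O)OC[C:9]1=[CH:6]CCCC1>>CC(=O)OC[C@:9]12CCCC[C@H:6]1[CH:8]=[N:7][NH:5]2`

As drawn, from left to right, either reaction is a 1,3-dipolar cycloaddition of a nitrile imine to an alkene.

Both reactions use the same small partner, the parent nitrile imine: C8 carries one hydrogen, N7 the formal plus charge, and N5 one hydrogen and the formal minus charge. Both alkenes are cyclohexenes with the double bond C6-C9 in the six-membered ring, and C6 carries one hydrogen. Two bonds form in each reaction: C8-C6 and N5-C9. No bond breaks outright. C6-C9 drops to a single bond, and C8-N7 goes from triple to double as drawn. The one change is the group on C9, an atom that gains a bond. The ethoxycarbonyl member has an ester there, its carbonyl carbon bonded straight to C9 and carrying the ethoxy oxygen. The acetoxymethyl member has a methylene carbon on C9, and that carbon carries the oxygen of an acetate ester. Each product is a bicycle: a new five-membered ring of C9, C6, C8, N7 and N5 shares the C6-C9 bond with the six-membered ring. That new ring keeps a double bond C8-N7 and the hydrogen on N5, and the changed group stays on C9, a ring-fusion carbon next to N5.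

No lower barrier is named where the two lie within 1.0 kcal/mol; a barrier means, for both members, the height above the separated molecules; the numbers compared are barriers at B3LYP-D3(BJ)/def2-SVP in the gas phase; both kinds of energy are computed on one set of geometries, optimised at B3LYP-D3(BJ)/def2-SVP, with the harmonic frequencies from there; a zero-point-corrected energy holds the electronic energy and the zero-point energy of the harmonic vibrations.

In electronic energy the barrier is 3.0 kcal/mol for the ethoxycarbonyl member and 4.0 kcal/mol for the acetoxymethyl member, a gap of 1.0 kcal/mol: too close to call.

In the zero-point-corrected energy, the ethoxycarbonyl member has a barrier of 4.4 kcal/mol and the acetoxymethyl member one of 5.6 kcal/mol: the ethoxycarbonyl member has the lower barrier, by 1.2 kcal/mol.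

With the change of the kind of energy the ethoxycarbonyl member's barrier moves by +1.4 kcal/mol and the acetoxymethyl member's by +1.6 kcal/mol; the gap, the acetoxymethyl member's barrier less the ethoxycarbonyl member's, goes from +1.0 kcal/mol to +1.2 kcal/mol: a move of 0.2 kcal/mol.

Across 51 counted pairs of 66 reactions in this class, barriers move by 1.4 kcal/mol in the median, gaps by 0.2 kcal/mol, each taken without its sign; in eight of ten pairs the gap moves by 0.3 kcal/mol at most; where the gap is called in electronic energy, in 34 pairs, the order holds in the zero-point-corrected energy in 32, turns in none and is too close to call in 2; the class's count takes in this pair too.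

Where a further pair of the class comes in, the gap in the zero-point-corrected energy is usually found within 0.3 kcal/mol of the gap in electronic energy; a single barrier is another matter: its median move, 1.4 kcal/mol, is at least twice the gap's, 0.2 kcal/mol; these numbers are on the change of the kind of energy alone, not on how true the harmonic treatment is.

The gap of this pair moves by 0.2 kcal/mol, which lies within the 0.3 kcal/mol that covers eight cases of ten; too close to call in electronic energy, the pair's order is called in the zero-point-corrected energy: the ethoxycarbonyl member has the lower barrier.

How often such an estimate holds was counted on some computed cases of the class; for further cases it may hold less often.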